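`[RhH2+:5]<-1<-2(<-[CH:6]([C@H]3CC(c4cc(F)ccc4N3C(OC)=[O:8])=O)=[CH2:7]2)(<-[OH:4]C)<-[P:1](CCC[P:3]1(C)C)(C)C`

The organic partner is a terminal alkene, C6-C7, held side-on by Rh5, and C6 carries a six-membered nitrogen ring fused to a fluorinated benzene ring, with a ketone in that ring and a methyl carbamate on its nitrogen. Here is the step: `[RhH2+:5]<-1<-2(<-[CH:6]([C@H]3CC(c4cc(F)ccc4N3C(OC)=[O:8])=O)=[CH2:7]2)(<-[OH:4]C)<-[P:1](CCC[P:3]1(C)C)(C)C>>[RhH+:5]<-1(<-[OH:4]C)(<-[P:1](C)(CCC[P:3]1(C)C)C)[C@H:6]([C@H]1CC(c2cc(F)ccc2N1C(=[O:8])OC)=O)[CH3:7]`. The drawing shows an insertion of an alkene into one rhodium-hydrogen bond of a cationic dihydride. Your question was this: what does it cost H5 to step from Rh5 onto C7? The neural network potential OrbMol v2 gave energies and coordinates. The ligands on Rh5 at the start include bis(dimethylphosphino)propane and methanol. The diphosphine holds Rh5 through P1 and P3, each bearing two methyl groups, in a six-membered chelate ring. Methanol sits on Rh5 through its oxygen, its hydroxyl hydrogen is H4, and the carbamate carbonyl oxygen is O8. A second hydride sits on Rh5 in both drawings. The whole is a cation with one charge, taken without a counterion. At the start the alkene is already lined up with the bond from Rh5 to H5.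

A forecaster was given the drawing, the type of step and a note on the start, with no number, and reasoned from those. It read the metal as a cationic rhodium centre and judged that the step needed little reorganisation, only a four-centre slide of H5 from the metal onto the terminal carbon C7. The positive charge made the alkene a good acceptor, it argued, and the second hydride kept the metal-hydrogen bonds weak and reactive, while the compact, strongly donating diphosphine added electron density without crowding and its chelate ring could flex as the angles changed. Methanol, a weak and labile ligand, seemed able to tolerate the shift, perhaps letting its bond to the metal stretch a little. The cost, it reasoned, lay at C6, which stayed on the metal and carried the bulky ring that had to rotate as the alkene became a sigma alkyl, and any help from O8 drifting toward the opening site seemed modest in a start already relaxed. Delivery to the unsubstituted terminus looked like the favoured direction, and the electron-poor neighbouring ring made C6 a good alkyl carbon. It therefore settled on a small barrier and an early to middling saddle point, with H5 still strongly held as it bridged toward C7.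

Now the calculation. One arrangement of the ligands was computed. C7-H5 forms while Rh5-H5 and Rh5-C7 turn into an agostic contact. In the end form C6 is bonded to Rh5 and C7 is a methyl carbon. It is not drawn, but at the end H5 and C7 are still held by Rh5, an agostic contact. At the top Rh5-H5 comes to 1.62 Å; it is 1.58 Å at the outset and 1.84 Å at the finish. For Rh5-H5 at the transition state the guess was 1.67 Å, 0.05 Å too long. Rh5-C7 runs from 2.26 Å at the outset to 2.23 Å at the top and to 2.32 Å at the finish. At the finish C7-H5 stands at 1.19 Å. No length is given for C7-H5 in the transition state, where the method is less certain. C6-C7 is 1.42 Å at the top, against 1.37 Å at the outset and 1.49 Å at the finish. Rh5-C6 passes from 2.16 Å at the top to 2.07 Å at the finish. Rh5-P3 is 2.36 Å at the outset, 2.32 Å at the top and 2.23 Å at the finish. At the top Rh5-P1 is 2.31 Å; it is 2.26 Å at the outset and 2.36 Å at the finish. The contact H4···O8 is 1.7 Å at all three points.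

Now the cost itself. OrbMol v2 was fitted to ωB97M-V/def2-TZVPD; a small network taught at this level on similar steps corrected the electronic energies. The electronic energies contain no zero-point energy, and a hydrogen moves in this step. The zero is the starting form, in gas-phase electronic energy. On its way to C7, H5 crosses a saddle point 4.4 kcal/mol above the start. The barrier comes from one initial conformer. The guess for the barrier, 6.0 kcal/mol, lay 1.6 kcal/mol too high. The end minus the start is -0.8 kcal/mol, too little to call one the lower. The remaining steps of the cycle were left out.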